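Look at the ring before you think about energies. The reactant is `C[c:8]1nc(O)[nH:3][cH:6]1`, a five-membered ring with two nitrogens. C8 carries the methyl group and has a ring nitrogen as its other neighbour. C6 carries H6 and sits next to N3, the nitrogen that bears its own hydrogen. The hydroxyl group stands on the carbon between the two nitrogens, away from the reacting atoms. The product is `C[C@@H:8]1N=C(O)[NH+:3]=[C-:6]1`. What has to happen? C6-H6 breaks and C8-H6 forms, so the hydrogen moves from one ring carbon to its neighbour. C8 ends with four single bonds, to the methyl group, the former H6, a nitrogen and C6. C6 is drawn with a negative formal charge and N3 with a positive one. The three reacting atoms, C6, C8 and H6, make a ring of three in the transition state.

What would you expect from these drawings alone? A forecaster who saw only the structures expected a costly step. The forecaster reasoned that the hydrogen would have to bridge the two carbons in a tight three-centre arrangement. It reasoned that the ring would give up its cyclic stabilisation and that opposite charges would be created with no medium to support them. The forecaster judged that the methyl and hydroxyl groups would offer hardly any help. The forecaster reasoned that the product should lie high above the reactant, so the transition state should look like the product and come late. It reasoned that the old bond would stretch before the new one gains real bonding, though the forecaster pictured a single continuous motion with one transition state and no intermediate.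

Now walk the path. Two conventions come with you: what follows is electronic energy at B3LYP-D3(BJ)/def2-SVP in the gas phase wherever nothing else is named, with each barrier counted from the minimum at the reactant end of the path, and by bond order is meant the Wiberg bond order in the IAO basis.

Watch H6 between its two carbons on the way up: 26% into the stretch of the path in which the bonds change, the energy at B3LYP-D3(BJ)/def2-SVP stands at 53.8 kcal/mol; C8-H6 is 1.51 Å long (bond order 0.20), C6-H6 is 1.21 Å long (0.71).

How high is the top? At this level the climb comes out as a 61.5 kcal/mol barrier in electronic energy above the minimum at the reactant end of the path at B3LYP-D3(BJ)/def2-SVP in the gas phase, and beside it stands a 57.5 kcal/mol barrier in electronic energy above the minimum at the reactant end of the path at ωB97M-V/def2-TZVP//B3LYP-D3(BJ)/def2-SVP in the gas phase. On the height, the blind forecast of 70.0 kcal/mol for the barrier in electronic energy above the minimum at the reactant end of the path at B3LYP-D3(BJ)/def2-SVP in the gas phase came out 8.5 kcal/mol too high.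

Where on the path does that top sit? The calculation places it as follows: the transition state lies at 48% of the stretch of the path in which the bonds change. On the position, the blind forecast that the transition state would be late does not hold: the saddle point is central.

Do the two bonds to H6 share the work at that point? At this level C6-H6 and C8-H6 are about equally far along at the transition state. On the sequence, the blind forecast that C6-H6 would change before C8-H6 along the path stays open: the calculation does not settle it.

Now look at the product end, where H6 has crossed over to the carbon with the methyl group: 98% into the stretch of the path in which the bonds change, the energy at B3LYP-D3(BJ)/def2-SVP stands at 53.9 kcal/mol; C8-H6 is 1.13 Å long (bond order 0.84), C6-H6 is 1.92 Å long (0.07).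

Is there a resting place anywhere between the two ends? On the shape of the path, the blind forecast that the path would run in one stage holds: the path runs in one stage.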